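I start with what is drawn. The pair is `Clc1ccc([CH:3]=[N+:7]=[N-:6])cc1.COC(=O)C[C:8]#[CH:4]>>COC(=O)C[C:8]1=[CH:4][N:6]=[N:7][C@H:3]1c1ccc(Cl)cc1` and `[CH2:3]=[N+:7]=[N-:6].COC(=O)C[C:8]#[CH:4]>>COC(=O)C[C:8]1=[CH:4][N:6]=[N:7][CH2:3]1`. The alkyne is the same in both: `[CH:4]#[C:8]CC(=O)OC`. C8 carries the methylene arm with the ester group. C4 carries a hydrogen. The diazo unit runs C3, N7, N6. On C3 sits either the 4-chlorophenyl group or a hydrogen. That is the one change, and it stands on an atom that gains a bond. C3-C8 forms. N6-C4 forms. C3-N7 drops to a single bond. C4-C8 drops from a triple to a double bond. The drawn product has a ring of five atoms: C3, C8, C4, N6, N7.

Now the forecast. The forecaster reasoned that the aryl ring would lose conjugation as C3 bends toward C8. It reasoned that the ring would have to sit near the methylene arm on C8. The forecaster expected the hydrogen member to have the lower barrier, and it guessed a definite gap in its favour.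

Energies come in here: unless something else is named, barriers are counted from the separated molecules and given in electronic energy, in the gas phase, at ωB97M-V/def2-TZVP//B3LYP-D3(BJ)/def2-SVP. Which member has the lower barrier? The blind forecast that the hydrogen member would have the lower barrier does not hold: the barrier in electronic energy above the separated molecules at ωB97M-V/def2-TZVP//B3LYP-D3(BJ)/def2-SVP in the gas phase for the hydrogen member, 16.2 kcal/mol, is higher than that for the 4-chlorophenyl member, 13.6 kcal/mol. On the size of the difference, the blind forecast of 2.0 kcal/mol for the gap by which the hydrogen member would lie below the other, both barriers taken in electronic energy above the separated molecules at ωB97M-V/def2-TZVP//B3LYP-D3(BJ)/def2-SVP in the gas phase, came out 4.6 kcal/mol too large. I keep one number in hand. The barrier in electronic energy above the separated molecules at ωB97M-V/def2-TZVP//B3LYP-D3(BJ)/def2-SVP in the gas phase of the 4-chlorophenyl member lies 2.6 kcal/mol below that of the hydrogen member.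

Now the two transition states, one bond at a time. Bond orders are Wiberg bond orders in the IAO basis and charges are IAO charges, at B3LYP-D3(BJ)/def2-SVP. The change sits on C3. I go to C3-C8 and take what the calculation has. C3-C8 at the transition state of the 4-chlorophenyl member, 2.27 Å, is longer than that bond at the transition state of the hydrogen member, 2.23 Å. The other forming bond is N6-C4. N6-C4 at the transition state of the 4-chlorophenyl member, 2.25 Å, is shorter than that bond at the transition state of the hydrogen member, 2.35 Å. I stay with the 4-chlorophenyl member a moment. C3-C8 and N6-C4 are about equally far along at the transition state of the 4-chlorophenyl member. And where on the path do the two saddle points stand? The transition state is early in both members.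

I turn to the atom that carries the change, C3. The charge on C3 at the transition state of the 4-chlorophenyl member, -0.13 e, is more positive than that at the transition state of the hydrogen member, -0.30 e. Three more atoms get one line. The two members are about the same in the charge on N6, the charge on C8 and the charge on C4, all at the transition state.

I still have to check where the step ends, in the drawn ring. In the calculation, the reaction energy in electronic energy between the separate, relaxed molecules of the two sides at ωB97M-V/def2-TZVP//B3LYP-D3(BJ)/def2-SVP in the gas phase for the 4-chlorophenyl member, -56.5 kcal/mol, is higher than that for the hydrogen member, -58.3 kcal/mol.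

Does the N6-C4 distance at the transition state go along with the barrier here?

In this pair the lower barrier in electronic energy above the separated molecules at ωB97M-V/def2-TZVP//B3LYP-D3(BJ)/def2-SVP in the gas phase goes with the shorter N6-C4 distance at the transition state.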